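The 4-cyanophenyl member: `N#Cc1ccc(-c2ccccc2[C:3]2=[CH:9][C:1](=[O:10])[C:8](=[O:5])[O:6]2)cc1>>N#Cc1ccc(-c2ccccc2[C:3]([CH:9]=[C:1]=[O:10])=[O:6])cc1.[C-:8]#[O+:5]`

The 1,3-dioxolan-2-yl member: `c1ccc([C:3]2=[CH:9][C:1](=[O:10])[C:8](=[O:5])[O:6]2)c(C2OCCO2)c1>>c1ccc([C:3]([CH:9]=[C:1]=[O:10])=[O:6])c(C2OCCO2)c1.[C-:8]#[O+:5]`

Taken from left to right as drawn, the one reaction is a loss of carbon monoxide from a furan-2,3-dione to an alpha-oxoketene and so is the other.

One group is swapped between the two structures: a 4-cyanophenyl group in the 4-cyanophenyl member, a 1,3-dioxolan-2-yl group in the 1,3-dioxolan-2-yl member. The bond changes are the same in both members, so I note them once. The left-hand side is a single molecule built around a five-membered ring. The ring runs C3, C9, C1, C8, O6 and back to C3, with a double bond between C3 and C9; O10 is the carbonyl oxygen on C1 and O5 the carbonyl oxygen on C8. The right-hand side is two molecules: carbon monoxide, made of C8 and O5, and an open chain in which C3 carries O6 as a ketone oxygen and C9 links C3 to C1, with O10 at the end of the chain. Two bonds are gone: O6-C8 and C8-C1. No new pair of atoms is joined. C9-C3 drops to a single bond. O6-C3 rises to a double bond, C1-C9 rises to a double bond, and C8-O5 rises to a triple bond. The swapped group stands on a benzene ring, on the ring carbon next to the one that bears C3. That puts its attachment atom three bonds from C3 on the left-hand side, further off than a neighbour of a reacting atom. On the right-hand side it keeps that same place relative to C3, in the alpha-oxoketene.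

For both members the reaction energy is taken between the separate, relaxed molecules of the two sides, right-hand side less left-hand side; which member has the lower, that is the more negative, reaction energy is said only for differences above 1.0 kcal/mol; the level B3LYP-D3(BJ)/def2-SVP and the gas phase are common to the four reaction energies; the structures of reactants and products were optimised once, at B3LYP-D3(BJ)/def2-SVP, and their harmonic frequencies come from that level too; a molecule's zero-point-corrected energy takes in, beside the electronic energy, the energy that its harmonic vibrations keep at absolute zero.

In electronic energy the reaction energy of the 4-cyanophenyl member is 20.2 kcal/mol and that of the 1,3-dioxolan-2-yl member 22.1 kcal/mol, so that the 4-cyanophenyl member lies 1.9 kcal/mol lower.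

The reaction energies in the zero-point-corrected energy are 15.8 kcal/mol (the 4-cyanophenyl member) and 17.6 kcal/mol (the 1,3-dioxolan-2-yl member); the two differ by 1.8 kcal/mol, with the 4-cyanophenyl member the lower.

The 1,3-dioxolan-2-yl member's reaction energy less the 4-cyanophenyl member's equals the energy of an exchange on paper, in which the 1,3-dioxolan-2-yl member's reaction runs forwards and the 4-cyanophenyl member's backwards.

As the kind of energy changes, the 4-cyanophenyl member's reaction energy shifts by -4.4 kcal/mol, the 1,3-dioxolan-2-yl member's by -4.5 kcal/mol; with its sign, the difference is +1.9 kcal/mol before and +1.8 kcal/mol after the change, 0.1 kcal/mol apart.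

The count for this class covers 341 pairs built from 235 reactions: a pair's difference changes by a median of 0.1 kcal/mol, against 4.3 kcal/mol for a reaction energy alone, both as sizes; in eight pairs out of ten the change is 0.2 kcal/mol or less; ranking is possible in electronic energy for 196 pairs: in the zero-point-corrected energy the ranking comes out the same in 193, opposite in none, too close to call in 3; this pair was itself counted.

For one more pair from the class, the difference in electronic energy serves as the estimate in the zero-point-corrected energy, to within 0.2 kcal/mol eight times out of ten; the ranking is kept in 193 of 196 ranked pairs; one reaction energy alone shifts by 4.3 kcal/mol in the median, at least double the 0.1 kcal/mol of a difference; the counts compare one setting with the other and give no verdict on the harmonic treatment.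

This pair's own difference changes by 0.1 kcal/mol between the two settings, within the rule's 0.2 kcal/mol; in electronic energy as in the zero-point-corrected energy, the lower reaction energy belongs to the 4-cyanophenyl member.

How often such an estimate holds was counted on some computed cases of the class; for further cases it may hold less often.

With the geometries unchanged, a better level, ωB97M-V/def2-TZVP, gives electronic reaction energies of +12.5 kcal/mol for the 4-cyanophenyl member and +14.4 kcal/mol for the 1,3-dioxolan-2-yl member.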